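What does this step do to its atoms, and how high is its barrier?

Begin with the groups around the reacting atoms, read from the drawing of the step: `[H]/N=[C:3](/O)[C:2](C)(C)[C:9](N)=[O:6]>>[H]/N=[C:3](/O)[O:6][C:9](N)=[C:2](C)C`. By its class are meant the steps of two public data sets, computed anew, that share its pattern of bonds formed, broken and changed in order between the same elements.

C2 is a quaternary carbon at the centre of the reactant: it carries two methyl groups and no hydrogen, and its other two bonds run to C3 and C9. C3 carries a hydroxyl group and a doubly bonded nitrogen that bears one hydrogen. C9 is the carbon of a primary amide group: it carries an amino group and a double bond to O6. The reactant therefore has an amide group on one side of C2 and, on the other, the hydroxy imine form of a second amide group. Reactant and product are isomers, and neither holds a ring as drawn.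

Four atoms react: C2, C3, C9 and O6. C3 keeps its hydroxyl group and its doubly bonded nitrogen through the step, C9 keeps its amino group, and each hydrogen stays on the atom that carries it in the reactant. C2-C3 breaks. C3-O6 forms, and O6 now bears C3 and C9 on single bonds. C9-O6 drops to a single bond and C2-C9 rises to a double bond, so C2 now bears its two methyl groups and the double bond to C9. At the saddle point, the reacting atoms form a ring of four atoms.

Barriers from the minimum at the reactant end of the path, in electronic energy, in the gas phase, on geometries optimised at B3LYP-D3(BJ)/def2-SVP. The barrier of this step: 74.2 kcal/mol at M06-2X/def2-TZVP; 74.0 kcal/mol at ωB97M-V/def2-TZVP; the move, -0.2 kcal/mol. The 241 steps of its class computed alike show -0.4 kcal/mol in the median for that change, eight of ten between -1.3 kcal/mol and +0.7 kcal/mol: this step lies inside that span. The class's median move, -0.4 kcal/mol, is small: what counts on a next step of this class computed alike is the allowance: the barrier at M06-2X/def2-TZVP with the median added came within 1.1 kcal/mol of the barrier at ωB97M-V/def2-TZVP in eight of ten or more of these steps. For this step the sum is 73.8 kcal/mol and the barrier at ωB97M-V/def2-TZVP 74.0 kcal/mol: 0.2 kcal/mol apart, within the allowance; taken as it is, the barrier at M06-2X/def2-TZVP misses that at ωB97M-V/def2-TZVP by 0.2 kcal/mol; this step is one of the 241 steps counted.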